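Start with the groups on the reacting atoms, as drawn in `CC(=O)[N-:1][N+:3](C)=[CH2:9].N#CC[CH:2]=[CH2:5]>>CC(=O)[N:1]1[N:3](C)[CH2:9][C@@H:2](CC#N)[CH2:5]1`. The step drawn here, read from left to right, is a 1,3-dipolar cycloaddition of an azomethine imine to an alkene. In the azomethine imine, N1 carries an acetyl group and the formal negative charge. It is singly bonded to N3, which carries a methyl group and the formal positive charge. N3 is double-bonded to C9, a methylene end with two hydrogens and no other group. In the alkene, C2 bears one hydrogen and a cyanomethyl group. C5, the other alkene carbon, is a methylene end with two hydrogens. Two bonds form: C9-C2 joins the methylene end of the azomethine imine to the substituted alkene carbon, and N1-C5 joins the acetyl-bearing nitrogen to the methylene end of the alkene. C9-N3 drops to a single bond, and C2-C5 drops to a single bond. New in the product is a five-membered ring of N1, N3, C9, C2 and C5, with both formal charges gone. C2 is now a stereocentre, drawn as one configuration, and it bears the cyanomethyl group and one hydrogen between its two ring bonds. The two barriers are taken from the separated molecules; one level serves throughout, B3LYP-D3(BJ)/def2-SVP, for geometries and harmonic frequencies too; free energies are for ideal gases at 1 atm each, 298.15 K; in this class two molecules meet at the saddle point. From electronic to Gibbs free energy a barrier adds three changes: zero-point energy, thermal enthalpy, and entropy times minus the temperature. This step's barrier is 5.5 kcal/mol in electronic energy and 20.3 kcal/mol in free energy: a correction of +14.8 kcal/mol. By itself the entropy term is +13.9 kcal/mol: two molecules that moved freely are one unit at the saddle point, and that motion is now vibration. Over 101 counted steps of the class: a median correction of +14.6 kcal/mol, +13.8 kcal/mol to +15.4 kcal/mol for four in five; this step's correction lies inside that range. With 14.6 kcal/mol added, the electronic barrier met the barrier in free energy within 0.8 kcal/mol in at least four of five counted steps; the same serves for a further step of the class. The rule's answer for this step is 20.1 kcal/mol, the calculated barrier 20.3 kcal/mol; they part by 0.2 kcal/mol: inside the margin.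

How often such an estimate holds was counted on some computed cases of the class; for further cases it may hold less often.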